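Begin at the reactant end of the path, before any bond has started to change. You have two molecules there. One is allyl azide, `C=CC[N:6]=[N+:1]=[N-:3]`, and the other is bromopropyne, `C[C:5]#[C:2]Br`. Now write out the whole step as drawn, labels included: `C=CC[N:6]=[N+:1]=[N-:3].C[C:5]#[C:2]Br>>C=CC[n:6]1[n:1][n:3][c:2](Br)[c:5]1C`. The step drawn here, read from left to right, is a 1,3-dipolar cycloaddition of an azide to an alkyne.

What do you look at in these structures? Take the azide. Its three nitrogens form a chain. N6 carries the allyl group through that group's methylene carbon, N1 stands in the middle with a formal positive charge, and N3 stands at the free end of the chain with a formal negative charge. Now take the alkyne. Its two carbons, C5 and C2, are joined by a triple bond. C5 carries a methyl group, and C2 carries the bromine atom.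

Which atoms meet? Read the labels across the arrow. N6 is bonded to C5 in the product, so N6-C5 forms. N3 is bonded to C2 in the product, so N3-C2 forms. Those are the two new bonds, and each joins an end of the azide chain to a carbon of the alkyne.

What becomes of the bonds that stood there already? On the left, C5-C2 is drawn as a triple bond; on the right, it is a bond of the ring. On the left, N6-N1 and N1-N3 are drawn as double bonds; on the right, they are bonds of the ring as well.

Now look at the product. It is drawn with a five-membered ring of three nitrogens and two carbons. Walk round it: N6, N1, N3, C2, C5 and back to N6. Every group stays on the atom that carried it. The allyl group sits on N6, and its carbon-carbon double bond stands on both sides of the arrow. The methyl group sits on C5, next to N6. The bromine atom sits on C2, next to N3, and N3 carries only its two ring bonds.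

At B3LYP-D3(BJ)/def2-SVP in the gas phase: electronic energies, counted from the complex of the two partners; a bond's progress is the share made of its change in Wiberg bond order between the path's two ends. The barrier comes to 20.4 kcal/mol, the reaction energy to -72.8 kcal/mol. At the saddle point N6-C5 measures 2.22 Å (bond order 0.25) and N3-C2 measures 2.21 Å (bond order 0.28). The 145 steps of its class, computed alike, have a median of 22% for how far the two forming bonds have come at the saddle point, and eight of ten lie between 21% and 24%; here it is 20% on the mean: this step lies at the lower edge of that span, within a point of its end. Halved at the median of their reaction energies, -66.6 kcal/mol, these steps show a median of 21% at the saddle points of the more downhill half and of 22% in the other half: within a point of each other: in this class the two halves do not part; this step is of the more downhill half. Its class beside two others computed alike, in the order of their median reaction energies; each gives that median and the median of how far the bonds have come at the saddle points: this step's class, 145 steps: -66.6 kcal/mol, 22%; a four-electron ring opening of a 2H-oxete, 209 steps: -27.6 kcal/mol, 48%; a 1,3-dipolar cycloaddition of nitrous oxide to an alkene, 71 steps: +0.9 kcal/mol, 42%. Within 2 points of the median of this step's class: there lie eight of ten or more of its steps, and so much a next step of the class has to allow for. At the more reliable ωB97M-V/def2-TZVP the median reaction energy for the 1,3-dipolar cycloaddition of nitrous oxide to an alkene would be about -5 kcal/mol in place of +0.9 kcal/mol, so over half of the steps counted for it are downhill, not uphill.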